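`[CH2:8]=[N+:1]=[N-:4].C[C:2]([N+](=O)[O-])=[CH2:6]>>C[C@@:2]1([N+](=O)[O-])[CH2:8][N:1]=[N:4][CH2:6]1`

`[CH2:8]=[N+:1]=[N-:4].CC(=O)N(C)[C:2](C)=[CH2:6]>>CC(=O)N(C)[C@@:2]1(C)[CH2:8][N:1]=[N:4][CH2:6]1`

Read from left to right, both reactions drawn here are of one class: each is a 1,3-dipolar cycloaddition of a diazo compound to an alkene.

The two structures differ at one place, the group on C2: a nitro group in the nitro member and an acetyl(methyl)amino group in the acetyl(methyl)amino member. In the nitro member, C2 is bonded to the nitrogen of the nitro group, which carries two oxygens. In the acetyl(methyl)amino member, C2 is bonded to a nitrogen that carries a methyl group and an acetyl group. All else is common to both. Diazomethane is the chain C8, N1, N4, drawn with double bonds C8-N1 and N1-N4, a formal positive charge on N1 and a formal negative charge on N4. The alkene has a methylene end, C6, double-bonded to C2, and C2 also carries a methyl group. Two bonds form, C8-C2 and N4-C6, and none breaks; C8-N1 and C2-C6 each drop to a single bond. The changed group is bonded directly to C2, one of the four atoms at which a new bond forms, and it stays on that atom. Each product is a five-membered ring of C2, C8, N1, N4 and C6, with a double bond between N1 and N4, and with C2 as the ring carbon bearing the methyl group and the changed group.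

One set of geometries, from B3LYP-D3(BJ)/def2-SVP, serves both levels; all barriers here are electronic energies in the gas phase; which barrier is the lower is said only for gaps over 1.0 kcal/mol; a barrier means, for both members, the height above the separated molecules. At B3LYP-D3(BJ)/def2-SVP the calculation gives 9.6 kcal/mol for the nitro member and 19.3 kcal/mol for the acetyl(methyl)amino member, a gap of 9.7 kcal/mol with the nitro member as the lower. At ωB97M-V/def2-TZVP the barrier is 13.1 kcal/mol for the nitro member and 22.7 kcal/mol for the acetyl(methyl)amino member; between the two lies a gap of 9.6 kcal/mol, the nitro member being the lower. The nitro member's barrier moves by +3.5 kcal/mol from B3LYP-D3(BJ)/def2-SVP to ωB97M-V/def2-TZVP, the acetyl(methyl)amino member's by +3.4 kcal/mol; the gap between the two, counted as the acetyl(methyl)amino member's barrier less the nitro member's, changes from +9.7 kcal/mol to +9.6 kcal/mol, by 0.1 kcal/mol. Taking the counted pairs of the class together, 122 pairs of 139 reactions, 3.6 kcal/mol is the median size of a barrier's move and 0.3 kcal/mol that of a gap's; eight of ten gaps move by 0.6 kcal/mol or less; counted over the 102 pairs whose gap is called at B3LYP-D3(BJ)/def2-SVP: the same order at ωB97M-V/def2-TZVP in 99, the other order in none, too close to call in 3; this pair is among those counted. Turning to a further pair of the class, take the gap at B3LYP-D3(BJ)/def2-SVP as the estimate of the gap at ωB97M-V/def2-TZVP, usually to within 0.6 kcal/mol; against a gap's 0.3 kcal/mol, a barrier's own median move is 3.6 kcal/mol: twice as much or more; what is counted is what the change of level does to a pair's gap, not the error of either level. This pair's own move of the gap, 0.1 kcal/mol, lies within the 0.6 kcal/mol that covers eight cases of ten; the nitro member has the lower barrier at B3LYP-D3(BJ)/def2-SVP and at ωB97M-V/def2-TZVP alike: the order holds.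

How often such an estimate holds was counted on some computed cases of the class; for further cases it may hold less often.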